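`O=[C:9](O)[CH2:1][O:7][NH2:5]`

Three bonds carry the step: C1-C9 breaks, N5-H5 breaks, and C9-H5 forms. In the reactant `O=[C:9](O)[CH2:1][O:7][NH2:5]` the carboxyl carbon C9 is attached to the methylene carbon C1, C1 is attached to O7, and O7 bears the amino nitrogen N5 with the hydrogen H5. The chain C9, C1, O7, N5, H5 therefore links the carbon that takes up the hydrogen to the hydrogen itself, and at the saddle point the reacting atoms form a ring of five atoms. When H5 has passed from N5 to C9 and the carboxyl group has left C1, two fragments remain: `O=[CH:9]O`, in which C9 holds the former H5, and `[H]/[N:5]=[O+:7]/[CH2-:1]`, a three-atom chain drawn with a formal negative charge on C1, a formal positive charge on O7 and a double bond between N5 and O7. As drawn, a neutral molecule with single bonds along its chain gives one neutral product and one product with separated formal charges.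

The saddle point and the minima on both sides of it were optimised once; every other level enters as a single point on those structures. Two questions are open. How high is the barrier for this hydrogen shift with loss of the carbon-carbon bond? And by how much does that number move when the level is changed while the structures stay as they are?

For the energies a convention is needed: the level is B3LYP-D3(BJ)/def2-SVP in the gas phase and the energies are given in electronic energy, unless something else is named; a barrier is counted from the minimum at the reactant end of the path. For the climb from the reactant minimum to the five-membered saddle point the calculation gives four values: keeping the structures of the saddle point and of the minima on both sides as B3LYP-D3(BJ)/def2-SVP gave them, the barrier in electronic energy above the minimum at the reactant end of the path in the gas phase is 71.0 kcal/mol at B3LYP-D3(BJ)/def2-SVP, 71.5 kcal/mol at B3LYP/def2-SVP, 79.5 kcal/mol at M06-2X/def2-TZVP and 78.3 kcal/mol at ωB97M-V/def2-TZVP.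

The second quantity is the energy between the two ends of the path. At the geometry's own level the calculation gives a reaction energy in electronic energy between the minima at the two ends of the path at B3LYP-D3(BJ)/def2-SVP in the gas phase that comes to 58.1 kcal/mol. Leaving out the dispersion term gives a reaction energy in electronic energy between the minima at the two ends of the path at B3LYP/def2-SVP//B3LYP-D3(BJ)/def2-SVP in the gas phase that comes to 56.7 kcal/mol. The next level gives a reaction energy in electronic energy between the minima at the two ends of the path at M06-2X/def2-TZVP//B3LYP-D3(BJ)/def2-SVP in the gas phase that comes to 66.2 kcal/mol. The fourth gives a reaction energy in electronic energy between the minima at the two ends of the path at ωB97M-V/def2-TZVP//B3LYP-D3(BJ)/def2-SVP in the gas phase that comes to 65.7 kcal/mol.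

There remain the shifts of the barrier, taken in the same order of levels. Set against B3LYP-D3(BJ)/def2-SVP, B3LYP/def2-SVP//B3LYP-D3(BJ)/def2-SVP moves the barrier, counted from the minimum at the reactant end of the path, by 0.5 kcal/mol, which counts as about the same, both in electronic energy in the gas phase. Set against B3LYP-D3(BJ)/def2-SVP, M06-2X/def2-TZVP//B3LYP-D3(BJ)/def2-SVP raises the barrier, counted from the minimum at the reactant end of the path, by 8.5 kcal/mol, both in electronic energy in the gas phase. Set against B3LYP-D3(BJ)/def2-SVP, ωB97M-V/def2-TZVP//B3LYP-D3(BJ)/def2-SVP raises the barrier, counted from the minimum at the reactant end of the path, by 7.4 kcal/mol, both in electronic energy in the gas phase.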